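In `c1ccc([N+:7](=[CH2:6])[O-:3])cc1.C1CC[C:8](=[S:1])C1>>c1ccc([N:7]2[CH2:6][S:1][C:8]3(CCCC3)[O:3]2)cc1`, two bonds have to be made, C6-S1 and O3-C8. What gives way on the drawn structures are the double bonds: C6-N7 drops to a single bond and S1-C8 drops to a single bond. The step drawn here, read from left to right, is a 1,3-dipolar cycloaddition of a nitrone to a thiocarbonyl group. In this step, partner A is `[CH2:6]=[N+:7]([O-:3])c1ccccc1`, which bears O3, C6 and N7, and partner B is `[S:1]=[C:8]1CCCC1`, which bears S1 and C8.

Partner A carries a formal positive charge on N7 and a formal negative charge on O3, a phenyl group is bonded to N7, and C6 is a methylene end. In partner B, C8 is a member of a ring of five carbon atoms and bears the sulfur atom S1. The product holds a new ring of five atoms: N7, C6, S1, C8 and O3. Several questions are open from the drawing alone. Do the two new bonds form in one motion, or does one of them come well before the other? Where between reactants and product does the saddle point lie? Which partner gives up electrons, and what does it cost to bend each partner into shape? How high is the climb, and where does the step end?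

The saddle point comes with a single imaginary frequency of 259i cm-1, and the optimised structure has C6-S1 at 2.48 Å and O3-C8 at 2.10 Å at the transition state. For comparison, the new ring of the product has C6-S1 at 1.86 Å at the product end of the path and O3-C8 at 1.46 Å. How far has each new bond come? Here the bond orders are of Wiberg's kind, in the IAO basis and the charges are IAO charges, at B3LYP-D3(BJ)/def2-SVP. In these terms, the bond order of C6-S1 at the transition state, 0.35, and that of O3-C8, 0.34, are about the same. On average the two forming bonds stand at 35% of their change in bond order at the transition state, and O3-C8 and C6-S1 are about equally far along at the transition state. Inside the partners, the same structure has a C6-N7 bond order of 1.42 at the transition state, an S1-C8 bond order of 1.47 and an N7-O3 bond order of 1.18. Along the path C6-S1 and O3-C8 change together, and the path has a single stage. The saddle point is early.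

Now the electrons. Partner A has given up 0.06 e of charge at the transition state, and partner B has taken up 0.06 e of charge at the transition state. Within partner A, O3 goes from -0.52 e on O3 at the reactant end of the path to -0.45 e on O3 at the transition state. C6 goes from -0.23 e on C6 at the reactant end of the path to -0.17 e on C6 at the transition state. Turning to the frontier orbitals of the two partners, the gap from the HOMO of partner A to the LUMO of partner B at B3LYP-D3(BJ)/def2-SVP, 4.3 eV, and the gap from the HOMO of partner B to the LUMO of partner A at B3LYP-D3(BJ)/def2-SVP, 4.2 eV, are about the same.

The cost of bending comes next, and with it the energies of the step. Throughout, energies are given in electronic energy at ωB97M-V/def2-TZVP//B3LYP-D3(BJ)/def2-SVP in the gas phase and a barrier is counted from the separated molecules, unless something else is named. For the two partners, the electronic distortion energy of partner A at B3LYP-D3(BJ)/def2-SVP in the gas phase, 7.9 kcal/mol, and that of partner B, 7.3 kcal/mol, are about the same. Opposite that cost stands an electronic interaction energy of -23.4 kcal/mol between the two distorted partners at the transition state at B3LYP-D3(BJ)/def2-SVP in the gas phase.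

How high, then, is the saddle point? The calculation gives a barrier of -3.2 kcal/mol at ωB97M-V/def2-TZVP//B3LYP-D3(BJ)/def2-SVP in the gas phase, in electronic energy, above the separated molecules. The climb itself comes out as a barrier of 6.4 kcal/mol at ωB97M-V/def2-TZVP//B3LYP-D3(BJ)/def2-SVP in the gas phase, in electronic energy, above the complex of the two partners. The separated molecules first bind to a complex that lies 9.6 kcal/mol below them; the saddle point lies above that complex and below the separated molecules: hence the minus sign. The step ends with a -34.0 kcal/mol reaction energy at ωB97M-V/def2-TZVP//B3LYP-D3(BJ)/def2-SVP in the gas phase, in electronic energy, between the separate, relaxed molecules of the two sides.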